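`C[OH:3].[H]/N=[C:6](\C)[CH:4](C)C`

The ring of the saddle point in this step holds four reacting atoms, C4, H3, O3 and C6, and the reaction they belong to is drawn as `C[OH:3].[H]/N=[C:6](\C)[CH:4](C)C>>C[CH2:4]C.[H]/N=[C:6](\C)[O:3]C`. This step is classed by the bonds that change in it: a carbon-hydrogen bond forms, a carbon-oxygen bond forms, a carbon-carbon bond breaks and a hydrogen-oxygen bond breaks; the other members are steps that start from two molecules, taken from a public data set and computed anew, that share this pattern. Membership goes by the changing bonds and by which of them share an atom, not by what else the molecules bear; the largest member has 10 non-hydrogen atoms.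

Methanol, `C[OH:3]`, brings O3, which bears a methyl group and the hydroxyl hydrogen H3. Its partner is the imine `[H]/N=[C:6](\C)[CH:4](C)C`. There C6 is the imine carbon: it is double-bonded to a nitrogen that bears one hydrogen, and singly bonded to a methyl group and to C4. C4 is a branching carbon, with two methyl groups and one hydrogen beside its bond to C6. Both molecules are neutral as drawn. Two bonds break: O3-H3 in the alcohol and C4-C6 in the imine. Two bonds form: C4-H3 joins the hydroxyl hydrogen to the branching carbon, and C6-O3 joins the alcohol oxygen to the imine carbon. The products are propane, `C[CH2:4]C`, where C4 now bears two methyl groups and two hydrogens, and `[H]/N=[C:6](\C)[O:3]C`, where C6 now bears a methoxy group in the place of C4.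

Both barriers count from the separated molecules, at B3LYP-D3(BJ)/def2-SVP, with geometries and harmonic frequencies of that level, as ideal gases at 298.15 K and 1 atm each; in this class two molecules meet at the saddle point. From electronic to Gibbs free energy a barrier adds three changes: zero-point energy, thermal enthalpy, and entropy times minus the temperature. This step's barrier is 73.9 kcal/mol in electronic energy and 82.3 kcal/mol in free energy: a correction of +8.4 kcal/mol. Two molecules become one unit at the saddle point, so free motion turns into vibration: the entropy term alone comes to +12.4 kcal/mol. Over 66 counted steps of the class: a median correction of +7.8 kcal/mol, +6.5 kcal/mol to +9.8 kcal/mol for four in five; this step's correction lies inside that range. An estimate for a further step of the class: its electronic barrier and 7.8 kcal/mol on top, give or take 2.0 kcal/mol; at least four counted steps in five bear that out. Here: 81.7 kcal/mol by the sum, 82.3 kcal/mol by the calculation: 0.6 kcal/mol apart, inside the margin. With the geometries unchanged, a better level, ωB97M-V/def2-TZVP, gives this step an electronic barrier of 82.5 kcal/mol.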